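The problem as it is set. Given `[H]/N=[CH:7]\[N:8](N)[C:9](N)=[CH2:6]>>[H]/N=[CH:7]\[CH2:6]/[C:9](N)=[N:8]/N`, how high is the barrier, and where between reactant and product does the transition state stand? The convention for the answer: what follows is electronic energy at B3LYP-D3/TZVP in the gas phase wherever nothing else is named, with each barrier counted from the reactant as the data set optimised it on its own. The energies are the RGD1 data set's own, at B3LYP-D3/TZVP; the set assigned the saddle point to this reaction with a trained classifier and reports no path followed from it at a DFT level; bond orders and charges are ours, at B3LYP-D3(BJ)/def2-SVP on the data set's geometries.

I read the structures before anything else. In the reactant C7 is an imine carbon bonded to N8. N8 also carries an amino group and is bonded to C9. C9 carries an amino group and a double bond to the methylene carbon C6. In the product C7 is bonded to C6, and C9 is double-bonded to N8. So I commit to the bond list. C7-C6 forms. N8-C7 breaks. N8-C9 rises to a double bond. C9-C6 drops to a single bond. The imine carbon shifts from one terminus of a three-atom unit to the other. The reacting atoms C7, N8, C9 and C6 make a ring of four atoms at the transition state.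

Now, how costly is that? The forecaster reasoned that a four-membered cyclic shift is geometrically and orbitally unfavourable and would be costly in itself. It thought that a polar assistance should help, with C7 acting as an electrophile and C6 as a nucleophile pushed by the amino groups. Even with that help, the forecaster expected the step to stay a high-barrier process in the gas phase. The calculation gives a barrier of 44.7 kcal/mol in electronic energy at B3LYP-D3/TZVP in the gas phase (above the reactant as the data set optimised it on its own). On the height: the blind forecast of 39.0 kcal/mol for the barrier in electronic energy at B3LYP-D3/TZVP in the gas phase (above the reactant as the data set optimised it on its own) came out 5.7 kcal/mol too low.

What of the two sides? The calculation gives a reaction energy of -7.9 kcal/mol in electronic energy at B3LYP-D3/TZVP in the gas phase (between the molecules of the two sides, each as the data set optimised it on its own). For the way back it gives a 52.7 kcal/mol reverse barrier in electronic energy at B3LYP-D3/TZVP in the gas phase (above the product as the data set optimised it on its own).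

Next question: what do the two key distances look like at the saddle point? The forecaster pictured an ionic arrangement in which the new carbon-carbon contact would still be long. It expected the old carbon-nitrogen bond to be substantially stretched already. The calculation shows 1.92 Å for C7-C6 and 1.60 Å for N8-C7 at the transition state. On the forming bond: the forecast of 2.10 Å for C7-C6 came out 0.18 Å too long. On the breaking bond: the forecast of 1.92 Å for N8-C7 came out 0.32 Å too long.

How far has each bond come? I need a yardstick: bond orders are Wiberg bond orders in the IAO basis and charges are IAO charges, at B3LYP-D3(BJ)/def2-SVP on the data set's geometries. The ring at the saddle point holds a C7-C6 bond order of 0.56 at the transition state and an N8-C7 bond order of 0.72. The two bonds of the three-atom unit show an N8-C9 bond order of 1.44 and a C9-C6 bond order of 1.11. In shares of change: C7-C6 has made 56% of its change in bond order, and N8-C7 has made 36% of its change in bond order. I note that at the transition state, C7-C6 is further along than N8-C7. The calculation also gives a synchronicity of 0.78 at the transition state.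

How polar is the picture? The charges show C7 with a charge of 0.11 e at the transition state, N8 with a charge of -0.10 e and C6 with a charge of -0.45 e.

Last question: where does the saddle point stand? I take the average: on average the two forming and breaking bonds stand at 46% of their change in bond order. By that count, the saddle point is central.

In short: a barrier of 44.7 kcal/mol in electronic energy at B3LYP-D3/TZVP in the gas phase (above the reactant as the data set optimised it on its own); a central transition state.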